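I start with the drawing: `CS[C:9](=[S:3])[O:4][c:8]1cccc(-c2ccc(C#N)cc2)c1>>CS[C:9]([S:3][c:8]1cccc(-c2ccc(C#N)cc2)c1)=[O:4]`. I take C9 as my anchor. It carries three groups: S3 by a double bond, O4 by a single bond, and a sulfur with a methyl group on it. O4 links C9 to C8. C8 is a ring carbon. The molecule holds two benzene rings joined by one single bond. That link stands meta to C8. The other ring bears a cyano group para to the link. Neither side carries a formal charge. Both sides hold the same atoms.

Now the right side of the arrow. S3 sits between C9 and C8. O4 stands on C9 alone, by a double bond. The sulfur with the methyl group stays on C9 on both sides. Every hydrogen stays where it is. The cyano group stays where it is too. So I can name what has to change. C8-S3 forms. C8-O4 breaks. O4-C9 rises to a double bond. C9-S3 drops to a single bond. What travels is the whole aryl group, with C8 as its point of attachment. Both partners of C8 already sit on C9.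

The step drawn here, read from left to right, is a 1,3 shift of an aryl group from oxygen to sulfur in O-aryl thiono compounds.

That settles the drawing. Now I want numbers, and I fix my terms before any of them. Unless the sentence names something else, read every energy as electronic energy at B3LYP-D3(BJ)/def2-SVP in the gas phase and every barrier as measured from the minimum at the reactant end of the path. Bond orders are Wiberg bond orders in the IAO basis.

Where does the transition state lie? 47% of the stretch of the path in which the bonds change lies before the transition state. I take that place as given and go on.

How high is the transition state? The calculation finds a 39.9 kcal/mol barrier at B3LYP-D3(BJ)/def2-SVP in the gas phase, in electronic energy, above the minimum at the reactant end of the path. Right beside it stands a 41.3 kcal/mol barrier at ωB97M-V/def2-TZVP//B3LYP-D3(BJ)/def2-SVP in the gas phase, in electronic energy, above the minimum at the reactant end of the path.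

How far has the change on C8 come at the transition state? Early or late is judged here by the bond orders: on average the two forming and breaking bonds have come 53% of their way at the transition state (early under 40%, late over 60%), which makes it central; the place on the way, in per cent of the stretch, is a second measure. The path has a single stage.

I hold on to C8 and watch its two partners, S3 and O4. 51% into the stretch of the path in which the bonds change, the electronic energy at B3LYP-D3(BJ)/def2-SVP in the gas phase stands at 39.5 kcal/mol above the minimum at the reactant end of the path; C8-S3 is 2.28 Å long (bond order 0.59), C8-O4 is 1.90 Å long (0.36).

I move on along the path and stay with C8-S3 and C8-O4. 96% into that stretch the energy stands at 12.1 kcal/mol; C8-S3 is 1.98 Å long (bond order 0.94), C8-O4 is 2.28 Å long (0.04).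

The path goes on beyond the point at 96% of that stretch: the energy there is still 26.2 kcal/mol above the minimum at the product end of the path. The step as a whole carries a -14.1 kcal/mol reaction energy at B3LYP-D3(BJ)/def2-SVP in the gas phase, in electronic energy, between the minima at the two ends of the path.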